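All right, let's start from what is on the board: `Clc1ccc([CH:5]=[N+:8]=[N-:9])cc1.C[C:2]#[C:1]C(F)F>>C[C:2]1=[C:1](C(F)F)[C@@H:5](c2ccc(Cl)cc2)[N:8]=[N:9]1`. On the diazo side, C5 carries one hydrogen and the para-chlorophenyl group, and it is bonded to N8, with N9 at the end of the chain. On the alkyne, C1 bears the difluoromethyl group and C2 bears the methyl group. Reading across the arrow, two bonds form, C5-C1 and N9-C2. C5-N8 drops to a single bond, and C1-C2 is drawn triple on the left and double on the right. On the right we count C1, C2, N9, N8 and C5 in a ring of five atoms, with the para-chlorophenyl group on C5, the difluoromethyl group on C1 and the methyl group on C2.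

The step drawn here, read from left to right, is a 1,3-dipolar cycloaddition of a diazo compound to an alkyne.

Now to the calculation. At the saddle point the reacting atoms form a ring of five atoms. That saddle point and the minima on both sides were optimised at B3LYP-D3(BJ)/def2-SVP, and each other level we look at is a single point on those geometries. Two things are open for us. How high is the barrier at the geometry's own level? And how far from that number does each other level stand, for this one saddle point?

One convention for the board: unless the sentence names something else, read every energy as electronic energy at B3LYP-D3(BJ)/def2-SVP in the gas phase and every barrier as measured from the complex of the two partners. We start from home, where the step has a barrier that comes to 17.5 kcal/mol above the complex of the two partners, in electronic energy at B3LYP-D3(BJ)/def2-SVP in the gas phase. Across the whole path we write down a -43.4 kcal/mol reaction energy between the minima at the two ends of the path, in electronic energy at B3LYP-D3(BJ)/def2-SVP in the gas phase.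

Now the other levels, one after another. We open the round with a barrier that comes to 17.2 kcal/mol above the complex of the two partners, in electronic energy at B3LYP/6-31G(d)//B3LYP-D3(BJ)/def2-SVP in the gas phase. Beside it we note a -45.8 kcal/mol reaction energy between the minima at the two ends of the path, in electronic energy at B3LYP/6-31G(d)//B3LYP-D3(BJ)/def2-SVP in the gas phase. With B3LYP-D3(BJ)/def2-SVP as the reference, B3LYP/6-31G(d)//B3LYP-D3(BJ)/def2-SVP moves the barrier, counted from the complex of the two partners, by no more than 0.3 kcal/mol, in electronic energy in the gas phase: the two values count as about the same.

The next level on the board carries a barrier that comes to 17.1 kcal/mol above the complex of the two partners, in electronic energy at PBE0-D3(BJ)/def2-TZVP//B3LYP-D3(BJ)/def2-SVP in the gas phase. For the two ends of the path we write a -49.9 kcal/mol reaction energy between the minima at the two ends of the path, in electronic energy at PBE0-D3(BJ)/def2-TZVP//B3LYP-D3(BJ)/def2-SVP in the gas phase. With B3LYP-D3(BJ)/def2-SVP as the reference, PBE0-D3(BJ)/def2-TZVP//B3LYP-D3(BJ)/def2-SVP moves the barrier, counted from the complex of the two partners, by no more than 0.4 kcal/mol, in electronic energy in the gas phase: the two values count as about the same.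

Then we take up a barrier that comes to 21.0 kcal/mol above the complex of the two partners, in electronic energy at M06-2X/def2-TZVP//B3LYP-D3(BJ)/def2-SVP in the gas phase. Next to that number goes a -43.1 kcal/mol reaction energy between the minima at the two ends of the path, in electronic energy at M06-2X/def2-TZVP//B3LYP-D3(BJ)/def2-SVP in the gas phase. With B3LYP-D3(BJ)/def2-SVP as the reference, M06-2X/def2-TZVP//B3LYP-D3(BJ)/def2-SVP gives a barrier, counted from the complex of the two partners, that is 3.5 kcal/mol higher, in electronic energy in the gas phase.

The last two levels share a functional and differ in basis set. The smaller-named question is simply what each one says, so we take them in turn. The first of the pair has a barrier that comes to 20.4 kcal/mol above the complex of the two partners, in electronic energy at ωB97X-D/6-311+G(d,p)//B3LYP-D3(BJ)/def2-SVP in the gas phase. With it comes a -48.4 kcal/mol reaction energy between the minima at the two ends of the path, in electronic energy at ωB97X-D/6-311+G(d,p)//B3LYP-D3(BJ)/def2-SVP in the gas phase. With B3LYP-D3(BJ)/def2-SVP as the reference, ωB97X-D/6-311+G(d,p)//B3LYP-D3(BJ)/def2-SVP gives a barrier, counted from the complex of the two partners, that is 2.9 kcal/mol higher, in electronic energy in the gas phase.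

The second of the pair has a barrier that comes to 21.6 kcal/mol above the complex of the two partners, in electronic energy at ωB97X-D/def2-TZVP//B3LYP-D3(BJ)/def2-SVP in the gas phase. With it comes a -46.9 kcal/mol reaction energy between the minima at the two ends of the path, in electronic energy at ωB97X-D/def2-TZVP//B3LYP-D3(BJ)/def2-SVP in the gas phase. With B3LYP-D3(BJ)/def2-SVP as the reference, ωB97X-D/def2-TZVP//B3LYP-D3(BJ)/def2-SVP gives a barrier, counted from the complex of the two partners, that is 4.1 kcal/mol higher, in electronic energy in the gas phase.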